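In `C[C:6](/[CH:9]=[C:1](/c1cccc([N+](=O)[O-])c1)[CH:8]=[CH2:3])=[C:4]=O>>C[C:6]1=[CH:9][C:1](c2cccc([N+](=O)[O-])c2)=[CH:8][CH2:3][C:4]1=O`, which bonds have to be made and broken? C4-C3 has to be made, and no link between two atoms has to be broken. The step drawn here, read from left to right, is a six-electron ring closure of a dienylketene to a cyclohexa-2,4-dienone.

What stands on the left? An open carbon chain that runs C4, C6, C9, C1, C8, C3 and carries a ketene at one end. C4 holds the oxygen by a double bond and is joined to C6 by a second double bond. C6 is singly bonded to C9, C9 is double-bonded to C1, C1 is singly bonded to C8, and C8 is double-bonded to C3, the methylene end.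

What stands on the right? A six-membered carbocycle that bears a ketone group and two carbon-carbon double bonds. The new link C4-C3 joins the two ends of the chain, and C4 becomes the carbonyl carbon of the ring, bonded to C3 and C6.

Where do the double bonds lie now? C4-C6 drops to a single bond, C9-C1 drops to a single bond, and C8-C3 drops to a single bond. C6-C9 rises to a double bond, and C1-C8 rises to a double bond.

And what sits at these atoms? C6 carries a methyl group, and C1 carries a phenyl ring with a nitro group in the meta position. C9 and C8 each hold one hydrogen, and C3 holds two hydrogens.

By reaction energy is meant the difference between the minima at the two ends of the path; the two levels differ in how the energy is computed, not in the structures: the geometries are those of B3LYP-D3(BJ)/def2-SVP; the comparison is of electronic energies in the gas phase. At M06-2X/def2-TZVP this step's reaction energy is -30.9 kcal/mol; at ωB97M-V/def2-TZVP it is -32.9 kcal/mol: the reaction energy shifts by -2.0 kcal/mol. Over 67 counted steps of this class, the shift has a median of -2.0 kcal/mol, eight of ten from -2.4 kcal/mol to -1.8 kcal/mol; among those counted, this step lies inside that span. Given a further step of the class, take 2.0 kcal/mol off its reaction energy at M06-2X/def2-TZVP to estimate the one at ωB97M-V/def2-TZVP, allowing 0.4 kcal/mol, as far as that span reaches from the median; such a margin covers the move from one level to the other and says nothing of the error left at the second. Worked on this step, -30.9 kcal/mol less 2.0 kcal/mol makes -32.9 kcal/mol: the value at ωB97M-V/def2-TZVP, to the tenth.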